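Which bonds are made and broken in the step `C[C:3]1=[CH:8][CH2:4][C:9](c2ccccc2Cl)=[CH:2][CH2:5]1>>C[c:3]1[cH:8][cH:4][c:9](-c2ccccc2Cl)[cH:2][cH:5]1.[H][H]`? The step drawn here, read from left to right, is a loss of dihydrogen from a cyclohexa-1,4-diene to an arene.

One bond has to be made, H4-H5, and two have to be broken, H4-C4 and C5-H5. H4 sits on C4 and H5 sits on C5, and these two carbons stand para to each other in the six-membered ring of the reactant. Going round that ring, the atoms are C3, C8, C4, C9, C2 and C5. Two ring double bonds are drawn, C8-C3 and C2-C9. C4 and C5 are the two methylene carbons, each with two hydrogens; C4 is bonded to C8 and C9, and C5 is bonded to C3 and C2. C8 and C2 each bear one hydrogen. C3 bears a methyl group. C9, para to C3, bears a phenyl ring with chlorine on the carbon next to the one joined to C9. The methyl group and the chlorophenyl ring hold no bond that changes in this step.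

Each methylene carbon gives up one of its two hydrogens and keeps the other. Four ring bonds gain double-bond character: C4-C8, C4-C9, C3-C5 and C5-C2. The bonds C8-C3 and C2-C9 lose part of theirs. What is new in the organic product is a benzene ring on the same six carbons, in which C4 and C5 each bear one hydrogen. The other product is dihydrogen, held by the new H4-H5 bond.

In this class one molecule passes through the saddle point; level, geometries and harmonic frequencies: B3LYP-D3(BJ)/def2-SVP, gas phase; both barriers count from the reactant at its lowest located minimum. Zero-point energy is what a molecule's vibrations keep at absolute zero; a barrier takes in its change from starting point to saddle point. In electronic energy 46.3 kcal/mol, with zero-point energy 41.8 kcal/mol: this reaction's correction comes to -4.5 kcal/mol. Over 74 counted reactions of the class: a median of -4.6 kcal/mol, -5.0 kcal/mol to -4.4 kcal/mol for four in five. What to try on a further reaction of the class: take off 4.6 kcal/mol, allow a margin of 0.4 kcal/mol; at least four cases in five stayed inside that. Here: 46.3 kcal/mol less 4.6 kcal/mol leaves 41.7 kcal/mol, against 41.8 kcal/mol computed: 0.1 kcal/mol apart, inside the margin.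

How often such an estimate holds was counted on some computed cases of the class; for further cases it may hold less often.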